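In `c1(n(COCCO)c([nH]c(=O)c1C)=O)[C:9]#[CH:3].c1c([N:8]=[N+:5]=[N-:4])ccc(OC)c1>>c1(OC)ccc(-[n:8]2[c:9](-c3n(c(=O)[nH]c(=O)c3C)COCCO)[cH:3][n:4][n:5]2)cc1`, which bonds change, and how far has each one changed at the saddle point?

Two bonds have to form, C3-N4 and C9-N8, and none of the bonds drawn in the reactants has to break. Let us read the atoms off the drawing. In the substrate, C3 is the terminal alkyne carbon and bears one hydrogen. C9 is its partner in the triple bond and bears the substrate's ring. That ring is six-membered and holds two nitrogens and two carbonyl groups. The ring carbon attached to C9 has a methyl group on one side and, on the other, a ring nitrogen that bears a side chain with an ether oxygen and a hydroxyl group.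

In the anisyl azide, N8 is bonded to the anisyl ring, which carries a methoxy group opposite N8. N5 is the middle nitrogen, with a formal positive charge, and N4 is the outer nitrogen, with a formal negative charge.

The drawn reaction pairs C3, which bears only hydrogen, with N4, which bears no group. It pairs C9 with N8, the two atoms that bear rings, and these two are neighbours in the product. C3-C9, N8-N5 and N5-N4 remain there as ring bonds. The product holds a new five-membered ring. In kind, the step is a cycloaddition of an azide to a terminal alkyne that gives the 1,5-triazole.

That leaves several open questions. At the saddle point, how long is each new bond, and how much bond order does each carry? What do C3-C9, N8-N5 and N5-N4 look like there? In which direction has charge moved between the partners? What is the barrier, and where does the step finish?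

One note on terms: GFN2-xTB supplied both the charges and the Wiberg bond orders.

Take the lengths. C3-N4 in the transition state, 2.03 Å, is shorter than C9-N8, 2.18 Å. Those two bonds appear as C3-N4 with a bond order of 0.34 at the transition state and C9-N8 with a bond order of 0.22. The bonds inside the partners stand as C3-C9 with a bond order of 2.49, N8-N5 with a bond order of 1.47 and N5-N4 with a bond order of 2.03. For comparison, the finished ring has C3-N4 at 1.35 Å at the path's end and C9-N8 at 1.36 Å at the path's end.

And the charge? The anisyl azide has given up electron density at the saddle point, and the substrate has taken up electron density at the transition state.

Now for the energies: values are gas-phase electronic energy, measured from the complex of both partners. Both energies and geometries were obtained with a neural network potential, OrbMol v2. The potential stands in for ωB97M-V in def2-TZVPD. Energies and geometries both carry a correction from a small network trained on like steps at the potential's target DFT level. How high is the step? It carries a barrier of 29.8 kcal/mol. And where does it finish? The calculation yields an energy of reaction of -59.5 kcal/mol between the minima at either end. A single arrangement and conformer of the partners was followed, and a lower one may exist.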